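Let us put both structures on the board, `C=N/[CH:1]=[C:2](\[NH2:8])[CH3:3]` on the left and `C=N[CH:1]([C-:2]=[NH2+:8])[CH3:3]` on the right, and simply read them. C2 carries the amino nitrogen N8 and the methyl carbon C3, and it is drawn with a double bond to C1. C1 carries one hydrogen and the nitrogen of the imine group, whose other end is a methylene. On the right the methyl group sits on C1, which now has four single bonds, while C2 keeps only C1 and N8 as neighbours and is drawn with a negative formal charge next to a positive N8.

What has to happen is therefore quickly listed. C3-C1 forms. C3-C2 breaks. C2-C1 drops to a single bond, and C2-N8 rises to a double bond. The three carbons C1, C2 and C3 make up a three-membered ring at the transition state, and the change at C2-N8 lies outside that ring.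

Before we look at any number, let us hear somebody who saw only these drawings. The forecaster pictured the methyl carbon bridging the two carbons on its way across. It reasoned that a methyl group should migrate reluctantly, since it would have no lone pair or pi system to support the bridging. The forecaster judged the product end to be much poorer in stabilisation than the conjugated reactant, so it expected a transition state close to the product, a late one. It thought that C3-C2 would have to stretch substantially before C3-C1 could gain strength, so the breaking bond should change earlier. The forecaster saw no intermediate that could keep a free methyl group between the two events, so it expected a single passage over one saddle point. From the reluctant migration and the costly product it expected a barrier only somewhat above the product energy.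

Now we walk the path. Two conventions go on the board: the level is B3LYP-D3(BJ)/def2-SVP in the gas phase and the energies are given in electronic energy, unless something else is named; a barrier is counted from the minimum at the reactant end of the path; and by bond order is meant the Wiberg bond order in the IAO basis.

We watch the methyl carbon and its two distances to C1 and C2. In the calculation, at 25% of the stretch of the path in which the bonds change the electronic energy at B3LYP-D3(BJ)/def2-SVP in the gas phase is 72.7 kcal/mol above the minimum at the reactant end of the path, with C3-C1 at 2.14 Å (bond order 0.14), C3-C2 at 1.69 Å (0.85).

Where is the top of the hill? The saddle point gives a barrier in electronic energy above the minimum at the reactant end of the path at B3LYP-D3(BJ)/def2-SVP in the gas phase that comes to 86.1 kcal/mol, and beside it stands a barrier in electronic energy above the minimum at the reactant end of the path at ωB97M-V/def2-TZVP//B3LYP-D3(BJ)/def2-SVP in the gas phase that comes to 81.9 kcal/mol. On the height: the blind forecast of 72.0 kcal/mol for the barrier in electronic energy above the minimum at the reactant end of the path at B3LYP-D3(BJ)/def2-SVP in the gas phase lies 14.1 kcal/mol under the calculated value. As for the place of that saddle point on the path, the blind forecast that the transition state would be late does not hold: judged by how far the bond changes have come, the transition state is central.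

Do the two bonds to C3 take turns? The forecast that C3-C2 would change before C3-C1 along the path stays open: the calculation does not settle it. The forecast that the path would run in one stage holds: along the path the bonds change in one stage.

What remains is the product end, where we look at the same two distances once again: at 99% of the stretch of the path in which the bonds change the electronic energy at B3LYP-D3(BJ)/def2-SVP in the gas phase is 57.7 kcal/mol above the minimum at the reactant end of the path, with C3-C1 at 1.59 Å (bond order 0.94), C3-C2 at 2.24 Å (0.06).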